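`C[C:1]1=[N+:9]([O-:7])CCC1.C[C:4]#[C:8]CC#N`

C1-C8 and O7-C4 have to be made in `C[C:1]1=[N+:9]([O-:7])CCC1.C[C:4]#[C:8]CC#N>>C[C@:1]12CCC[N:9]1[O:7][C:4](C)=[C:8]2CC#N`. That is two new bonds, and I see no bond lost outright. C1-N9 drops to a single bond. C8-C4 is drawn triple in `C[C:4]#[C:8]CC#N` and double in `C[C:4]1=[C:8](CC#N)[C@@:1]2(C)CCC[N:9]2[O:7]1`. The formal charges on N9 and O7 in `C[C:1]1=[N+:9]([O-:7])CCC1` are gone on the product side. C1 keeps its methyl group, and C4 keeps its own. C8 keeps the methylene that carries the cyano group.

As drawn, from left to right, this step is a 1,3-dipolar cycloaddition of a nitrone to an alkyne.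

The saddle point and the minima on both sides were optimised at B3LYP-D3(BJ)/def2-SVP. At the saddle point, the reacting atoms C1, N9, O7, C4 and C8 form a ring of five atoms. I have two questions now. How high is the barrier at the geometry's own level? What does each other level give for these structures?

Unless the sentence names something else, read every energy as electronic energy at B3LYP-D3(BJ)/def2-SVP in the gas phase and every barrier as measured from the separated molecules. My first number is a 7.6 kcal/mol barrier at B3LYP-D3(BJ)/def2-SVP in the gas phase, in electronic energy, above the separated molecules. I change the basis set and get a 7.3 kcal/mol barrier at B3LYP-D3(BJ)/6-31G(d)//B3LYP-D3(BJ)/def2-SVP in the gas phase, in electronic energy, above the separated molecules. Another basis set brings a 13.0 kcal/mol barrier at B3LYP-D3(BJ)/def2-TZVP//B3LYP-D3(BJ)/def2-SVP in the gas phase, in electronic energy, above the separated molecules. Now I change the functional. The calculation gives a 10.2 kcal/mol barrier at ωB97X-D/def2-SVP//B3LYP-D3(BJ)/def2-SVP in the gas phase, in electronic energy, above the separated molecules. With a second basis set, this functional brings a 15.4 kcal/mol barrier at ωB97X-D/def2-TZVP//B3LYP-D3(BJ)/def2-SVP in the gas phase, in electronic energy, above the separated molecules. One functional remains. It yields an 11.9 kcal/mol barrier at M06-2X/6-311+G(d,p)//B3LYP-D3(BJ)/def2-SVP in the gas phase, in electronic energy, above the separated molecules.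

Now the other end of the path. What does each level give for the step from the two molecules to the product? The geometry's own level returns a reaction energy of -48.1 kcal/mol at B3LYP-D3(BJ)/def2-SVP in the gas phase, in electronic energy, between the separate, relaxed molecules of the two sides. The first change of basis set brings a reaction energy of -49.8 kcal/mol at B3LYP-D3(BJ)/6-31G(d)//B3LYP-D3(BJ)/def2-SVP in the gas phase, in electronic energy, between the separate, relaxed molecules of the two sides. The second brings a reaction energy of -40.9 kcal/mol at B3LYP-D3(BJ)/def2-TZVP//B3LYP-D3(BJ)/def2-SVP in the gas phase, in electronic energy, between the separate, relaxed molecules of the two sides. The next functional yields a reaction energy of -53.3 kcal/mol at ωB97X-D/def2-SVP//B3LYP-D3(BJ)/def2-SVP in the gas phase, in electronic energy, between the separate, relaxed molecules of the two sides. Its second basis set yields a reaction energy of -46.7 kcal/mol at ωB97X-D/def2-TZVP//B3LYP-D3(BJ)/def2-SVP in the gas phase, in electronic energy, between the separate, relaxed molecules of the two sides. The remaining level gives a reaction energy of -48.5 kcal/mol at M06-2X/6-311+G(d,p)//B3LYP-D3(BJ)/def2-SVP in the gas phase, in electronic energy, between the separate, relaxed molecules of the two sides.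

How does each barrier stand against the geometry's own level? I keep the same order. To start, going from B3LYP-D3(BJ)/def2-SVP to B3LYP-D3(BJ)/6-31G(d)//B3LYP-D3(BJ)/def2-SVP, in electronic energy in the gas phase, moves the barrier, counted from the separated molecules, by 0.3 kcal/mol: the two values count as about the same. Then, going from B3LYP-D3(BJ)/def2-SVP to B3LYP-D3(BJ)/def2-TZVP//B3LYP-D3(BJ)/def2-SVP, in electronic energy in the gas phase, raises the barrier, counted from the separated molecules, by 5.4 kcal/mol. On to the next functional: going from B3LYP-D3(BJ)/def2-SVP to ωB97X-D/def2-SVP//B3LYP-D3(BJ)/def2-SVP, in electronic energy in the gas phase, raises the barrier, counted from the separated molecules, by 2.6 kcal/mol. With its second basis set, going from B3LYP-D3(BJ)/def2-SVP to ωB97X-D/def2-TZVP//B3LYP-D3(BJ)/def2-SVP, in electronic energy in the gas phase, raises the barrier, counted from the separated molecules, by 7.8 kcal/mol. Finally, going from B3LYP-D3(BJ)/def2-SVP to M06-2X/6-311+G(d,p)//B3LYP-D3(BJ)/def2-SVP, in electronic energy in the gas phase, raises the barrier, counted from the separated molecules, by 4.3 kcal/mol.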